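What can be read off the drawing before any number is asked for? The reactant is `C/[C:4](=[CH:6]/N)[CH2:5][CH:9]=O`. C4 carries a methyl group and is doubly bonded to C6, and C6 bears the amino group. On its other side C4 is joined to the methylene carbon C5, which holds the formyl carbon C9. The product is `C[C:4]([C@H:6](N)[CH:9]=O)=[CH2:5]`, where the formyl group stands on C6 beside the amino group and C5 has become a terminal methylene end. So C9-C6 forms and C5-C9 breaks. C5-C4 rises to a double bond, and C4-C6 drops to a single bond. The reacting atoms C5, C4, C6 and C9 make a ring of four atoms at the transition state.

What would one expect from these structures alone? The forecaster reasoned, mistakenly, that the amino group pushes electron density onto C6 (in an enamine it goes to the far carbon, here C4), and it reasoned that C9 is the electrophilic carbon of an aldehyde. It expected the new contact to develop while C5 still keeps C9, so that C9-C6 would change before C5-C9. The forecaster thought that nitrogen and carbonyl group should both stabilise the crossing, and it expected a four-membered arrangement without a solvent to stay costly all the same. The barrier it guessed was set between these two considerations. The forecaster pictured C9 midway between the two termini at the saddle point, so the transition state should be central. It expected one continuous motion through one saddle, a path in one stage.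

A sceptic first has to know what the words mean. On how the bonds are gauged, the bond orders are of Wiberg's kind, in the IAO basis. On the energies, barriers are counted from the minimum at the reactant end of the path; unless something else is named they are given in electronic energy, in the gas phase, at B3LYP-D3(BJ)/def2-SVP.

Where do the two bonds of C9 stand at a point on the reactant side of the summit, and what has been paid there? In the calculation, 24% into the stretch of the path in which the bonds change, the electronic energy at B3LYP-D3(BJ)/def2-SVP in the gas phase stands at 43.5 kcal/mol above the minimum at the reactant end of the path; C9-C6 is 2.33 Å long (bond order 0.14), C5-C9 is 1.85 Å long (0.75).

The next thing to look at is C9 near the top, between its old partner and its new one. There, 50% into that stretch the energy stands at 62.0 kcal/mol; C9-C6 is 2.10 Å long (bond order 0.36), C5-C9 is 2.17 Å long (0.38).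

Which bond goes first? The sequence: the blind forecast that C9-C6 would change before C5-C9 along the path does not hold: along the path C5-C9 changes before C9-C6.

Is the saddle point near the middle? As to its place, the forecast that the transition state would be central holds: judged by how far the bond changes have come, the transition state is central.

Does the path pause anywhere? The forecast that the path would run in one stage holds: the path runs in one stage.

How high is the summit? The geometry's own level yields a 62.1 kcal/mol barrier in electronic energy above the minimum at the reactant end of the path at B3LYP-D3(BJ)/def2-SVP in the gas phase. A second level on the same geometry gives a 62.7 kcal/mol barrier in electronic energy above the minimum at the reactant end of the path at ωB97M-V/def2-TZVP//B3LYP-D3(BJ)/def2-SVP in the gas phase. Concerning the height, the blind forecast of 33.0 kcal/mol for the barrier in electronic energy above the minimum at the reactant end of the path at B3LYP-D3(BJ)/def2-SVP in the gas phase was 29.1 kcal/mol too low.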